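In the diazo compound `C[C:8](C)=[N+:2]=[N-:4]` the carbon C8 bears two methyl groups and is joined to N2, which carries the formal positive charge; the terminal N4 carries the negative one. In the alkene `CS(=O)(=O)[C:9](C)=[CH2:6]` the carbon C9 bears a methyl group and the methylsulfonyl group, while C6 is an unsubstituted methylene end. The product `CS(=O)(=O)[C@:9]1(C)[C:8](C)(C)[N:2]=[N:4][CH2:6]1` is a five-membered ring in which C8 is bonded to C9 and N4 to C6. Two bonds form: C8-C9 is a new bond between the two substituted carbons, and N4-C6 is a new bond between the terminal nitrogen and the methylene end. As drawn, C8-N2 drops to a single bond and C9-C6 drops to a single bond. At the saddle point the reacting atoms C8, N2, N4, C6 and C9 make up a ring of five atoms. The saddle point and the minima on both sides were optimised at B3LYP-D3(BJ)/def2-SVP in the gas phase; the other two levels are single points on those structures. How high is the barrier of this addition, and by how much does the number differ when the level is changed? A convention comes before any energy: unless something else is named, an energy here is an electronic energy at B3LYP-D3(BJ)/def2-SVP in the gas phase, and a barrier is counted from the separated molecules. The shifts are taken before the barriers themselves, one level after the other. For the first of the single-point levels the calculation finds that, in electronic energy in the gas phase, the change from B3LYP-D3(BJ)/def2-SVP to M06-2X/def2-TZVP//B3LYP-D3(BJ)/def2-SVP raises the barrier, counted from the separated molecules, by 7.3 kcal/mol. For the second level, in electronic energy in the gas phase, the change from B3LYP-D3(BJ)/def2-SVP to ωB97M-V/def2-TZVP//B3LYP-D3(BJ)/def2-SVP raises the barrier, counted from the separated molecules, by 6.2 kcal/mol. What, then, are the barriers at the three levels, taken in the same order? For this one saddle point, the barrier in electronic energy above the separated molecules in the gas phase, always with the saddle point and the minima on both sides as optimised at B3LYP-D3(BJ)/def2-SVP, comes to 0.8 kcal/mol at B3LYP-D3(BJ)/def2-SVP, 8.1 kcal/mol at M06-2X/def2-TZVP and 7.0 kcal/mol at ωB97M-V/def2-TZVP.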